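The bonds to be made and broken are named by the labels of `C[CH:3]([O:4]O)[CH:1](O)[CH3:9]>>C[CH:3]([CH3:9])[CH:1](O)[O:4]O`: C3-C9 and C1-O4 form, C1-C9 and C3-O4 break. What changes in this step is this: a carbon-carbon bond forms, a carbon-oxygen bond forms, a carbon-carbon bond breaks and a carbon-oxygen bond breaks; the class of this step holds steps that start from one molecule, taken from two public data sets and computed anew, that share one pattern of such changes with it. Of a structure only the changing bonds, and which of them have an atom in common, decide on membership; 10 non-hydrogen atoms is the largest member's size.

The reactant `[CH3:9][CH:1](O)[CH:3](C)[O:4]O` is a neutral open chain of four carbon atoms, with C3 and C1 as its two inner carbons, bonded to each other. C3 carries one hydrogen, an unlabelled methyl group at one chain end, and a hydroperoxy group attached through O4. C1 carries one hydrogen, a hydroxyl group, and the methyl carbon C9 at the other chain end. The molecule holds three oxygen atoms: O4, the outer oxygen bonded to O4, and the hydroxyl oxygen on C1. At the saddle point the reacting atoms C1, C3, C9 and O4 form a ring of four atoms. The product `C[CH:3]([CH3:9])[CH:1](O)[O:4]O` has a branched carbon skeleton: C3 now bears two methyl groups and one hydrogen, and C1 bears two oxygen substituents, the hydroxyl group and the hydroperoxy group through O4, with one hydrogen and C3 beside them.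

Counted from the minimum at the reactant end of the path: electronic energies, gas phase, geometries from B3LYP-D3(BJ)/def2-SVP throughout. 85.9 kcal/mol at B3LYP/def2-SVP, 85.0 kcal/mol at B3LYP-D3(BJ)/def2-SVP: this step's barrier moves by -0.9 kcal/mol between the two. The 95 steps of its class computed alike show -0.6 kcal/mol in the median for that change, eight of ten between -1.2 kcal/mol and 0.0 kcal/mol: this step lies inside that span. For a next step computed alike expect the barrier at B3LYP-D3(BJ)/def2-SVP within 0.6 kcal/mol of its barrier at B3LYP/def2-SVP plus the class's median: in the class itself that held for eight of ten or more of the steps. This step's own barriers, 85.9 kcal/mol at B3LYP/def2-SVP and 85.0 kcal/mol at B3LYP-D3(BJ)/def2-SVP, differ by 0.9 kcal/mol; adding the median gives 85.3 kcal/mol and leaves 0.3 kcal/mol: within the allowance. The 95 steps counted include this step.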